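Student: When these two molecules join into the bicyclic product, where along the way does the top of the barrier lie, and what do the two new bonds look like there?

Tutor: Let us start at the reactant end, with both partners still intact. The one partner is `C1CC1[N+:2](=[CH2:7])[O-:6]`. Its nitrogen N2 carries a cyclopropyl group and a formal positive charge, is doubly bonded to the methylene carbon C7, and is singly bonded to O6, which carries the formal negative charge. The other partner is `C1[CH:4]=[CH:1]1`, a ring of three carbons in which C4 and C1 share the double bond. The product is `C1CC1[N:2]1[CH2:7][C@H:4]2C[C@H:1]2[O:6]1`.

Compare the drawings. C7-C4 forms and O6-C1 forms. C7-N2 drops to a single bond. C4-C1 drops to a single bond as well. In the product, N2, C7, C4, C1 and O6 make up a new ring, and the formal charges on N2 and O6 are gone. The small carbon ring of the second partner survives and shares its C4-C1 edge with the new ring. At the transition state the reacting atoms form a ring of five atoms, and the arrangement is endo.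

That leaves several things open. How many stages does the path have? Where on it is the transition state? How high is the barrier? How far has each new bond come at a given point?

Two conventions are needed for the walk. For the energies, energies are given in electronic energy at B3LYP-D3(BJ)/def2-SVP in the gas phase, unless something else is named, and a barrier is counted from the complex of the two partners. For the bonding, the charges are IAO charges and the bond orders are of Wiberg's kind, in the IAO basis.

On the number of stages, the path runs in one stage.

Now look at the two gaps between the partners, from C7 across to C4 and from O6 across to C1, near the start of the stretch. In the calculation, 3% into the stretch of the path in which the bonds change, the electronic energy at B3LYP-D3(BJ)/def2-SVP in the gas phase stands at 2.5 kcal/mol above the complex of the two partners; C7-C4 is 2.70 Å long (bond order 0.07), O6-C1 is 2.54 Å long (0.08).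

What to look for next is the top of the energy profile. Here the transition state comes at 36% of the stretch of the path in which the bonds change, and judged by how far the bond changes have come, the transition state is early. At this place the path has a barrier in electronic energy above the complex of the two partners at B3LYP-D3(BJ)/def2-SVP in the gas phase that comes to 7.5 kcal/mol. Energies recomputed on the same geometries yield a barrier in electronic energy above the complex of the two partners at ωB97M-V/def2-TZVP//B3LYP-D3(BJ)/def2-SVP in the gas phase that comes to 10.7 kcal/mol.

You also asked about the two new bonds. A useful mark for each is the place at which its change has reached its midpoint. For the carbon-carbon bond, C7-C4 is half changed at 48% of the stretch of the path in which the bonds change. For the carbon-oxygen bond, O6-C1 is half changed at 57% of that stretch.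

Finally, move on toward the product end and look once again at the same two distances and at the energy. The computed path shows that 75% into the stretch of the path in which the bonds change, the electronic energy at B3LYP-D3(BJ)/def2-SVP in the gas phase stands at 14.8 kcal/mol below the complex of the two partners; C7-C4 is 1.70 Å long (bond order 0.87), O6-C1 is 1.88 Å long (0.68).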